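Which bonds have to be made and broken in `C1CC[C:3](=[CH2:1])[C:6](=[CH2:5])C1.c1ccc([CH:4]=[S:8])cc1>>c1ccc([C@H:4]2[CH2:5][C:6]3=[C:3](CCCC3)[CH2:1][S:8]2)cc1`?

The step drawn here, read from left to right, is a hetero-Diels-Alder reaction of a diene with a thiocarbonyl compound.

C5-C4 and C1-S8 are the two new bonds on the product side. C5-C4 joins one methylene end of the diene to the carbon of the thiocarbonyl group, and C1-S8 joins the other methylene end to its sulfur. No pair of bonded atoms comes apart. What goes is three double bonds: C3-C1 drops to a single bond, C5-C6 drops to a single bond, and C4-S8 drops to a single bond. C6-C3 rises to a double bond.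

What are the molecules on the left? The diene `[CH2:5]=[C:6]1CCCC[C:3]1=[CH2:1]` is a six-membered carbocycle in which the neighbouring ring carbons C3 and C6 each carry a methylene group by a double bond. C1 and C5 are those two methylene carbons, with two hydrogens each. The thiocarbonyl compound `[S:8]=[CH:4]c1ccccc1` is thiobenzaldehyde: C4 carries one hydrogen and a phenyl group, and S8 is bonded to C4 alone.

What stands on the right? The product `c1ccc([C@H:4]2[CH2:5][C:6]3=[C:3](CCCC3)[CH2:1][S:8]2)cc1` is one molecule with a new six-membered ring made up of C4, C5, C6, C3, C1 and S8. This ring shares the C6-C3 double bond with the carbocycle.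

What sits at the reacting atoms on that side? C4 is a stereocentre, drawn in one configuration, with its hydrogen and phenyl group. S8 is a ring sulfur bonded to C1 and C4. C3 and C6 are alkene carbons, each bonded to one further carbon of the carbocycle.

A reaction energy is the difference between the separate, relaxed molecules of the two sides; the comparison is of electronic energies in the gas phase; both levels are run on one set of geometries, from B3LYP-D3(BJ)/def2-SVP.

From M06-2X/def2-TZVP to ωB97M-V/def2-TZVP this step's reaction energy goes from -39.1 kcal/mol to -41.6 kcal/mol, a shift of -2.5 kcal/mol.

In this class, with 160 steps counted, the shift has a median of -2.8 kcal/mol, eight of ten from -4.3 kcal/mol to -1.4 kcal/mol; among those counted, this step lies inside that span.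

As to a further step of the class, the reaction energy at ωB97M-V/def2-TZVP is estimated as the one at M06-2X/def2-TZVP less 2.8 kcal/mol; 1.5 kcal/mol is the margin, as far as that span reaches from the median; what the margin covers is the shift's spread among the counted steps, not the error of either level; 1.5 kcal/mol of margin on a median of 2.8 kcal/mol is more than half: what carries to a further step is the direction of the shift more than its size.

This step by the rule: -39.1 kcal/mol less 2.8 kcal/mol comes to -41.9 kcal/mol; the calculation at ωB97M-V/def2-TZVP has -41.6 kcal/mol, a gap of 0.3 kcal/mol, inside the margin; if the 2.8 kcal/mol is left out, the gap comes to 2.5 kcal/mol.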